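`[RhH2+:3]<-1<-2(<-[P:4](c3ccccc3)(CC[P:6]2(c2ccccc2)c2ccccc2)c2ccccc2)(<-[CH:5](C[O:8][C@]2(OC(Nc3ccc(Cl)cc23)=O)C(F)(F)F)=[CH2:2]1)<-[OH:7]C`

The phosphorus atoms P4 and P6 with their phenyl groups, the cyclic carbamate fused to a chlorinated benzene ring, and the trifluoromethyl group on the carbon carrying O8 stay the same on both sides of the step. The step is drawn as `[RhH2+:3]<-1<-2(<-[P:4](c3ccccc3)(CC[P:6]2(c2ccccc2)c2ccccc2)c2ccccc2)(<-[CH:5](C[O:8][C@]2(OC(Nc3ccc(Cl)cc23)=O)C(F)(F)F)=[CH2:2]1)<-[OH:7]C>>[RhH+:3]<-1(<-[OH:7]C)([C@@H:5](C[O:8][C@]2(OC(=O)Nc3ccc(cc23)Cl)C(F)(F)F)[CH3:2])<-[P:6](c2ccccc2)(CC[P:4]1(c1ccccc1)c1ccccc1)c1ccccc1`. Both geometries and energies were taken from OrbMol v2 (a neural network potential). Arrows in the drawing mark ligand atoms that lend electrons to the metal, and arrows from neighbouring carbons stand together for one side-on hold. What happens here is a hydride shift from a cationic rhodium dihydride to the end carbon of a bound alkene. The ligands of Rh3 at the start include bis(diphenylphosphino)ethane and methanol. Beside these, Rh3 holds H3, a second hydride without a label, and the alkene C5-C2, whose inner carbon C5 carries a methylene group leading to the ether oxygen O8. C2-H3 forms, and Rh3-H3 and Rh3-C2 pass into an agostic contact. C5 stays attached to Rh3 and emerges with a single hydrogen and a defined configuration, while C2 becomes a methyl carbon; the unnamed hydride remains on the metal. The complex holds a single positive charge in all, and no counterion was included.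

The drawing leaves several matters open. Must the alkene turn before H3 can reach C2? The alkene starts lined up with the bond from Rh3 to H3, so no turn is in the barrier. Does H3 part entirely from the metal once it sits on C2? Though it is not drawn, at the end H3 and C2 are still held by Rh3, an agostic contact. Does the methanol hydrogen H7 keep in touch with O8 of the side chain along the way? At the outset the distance H7···O8 is 1.9 Å, at the top 1.9 Å, at the finish 1.8 Å.

The distances around the metal trace the shift across the three points. At the top Rh3-H3 comes to 1.62 Å; it is 1.57 Å at the outset and 1.89 Å at the finish, and at the outset Rh3-C2 is 2.26 Å, at the top 2.23 Å, at the finish 2.35 Å. C5-C2 goes from 1.37 Å at the outset to 1.42 Å at the top and to 1.50 Å at the finish. At the finish C2-H3 comes to 1.17 Å. No length is given for C2-H3 in the transition structure, where the method is less certain. The carbon that stays on the metal and the phosphorus atoms follow along with these changes. Rh3-C5 is 2.14 Å at the top and 2.06 Å at the finish. Rh3-P6 passes from 2.38 Å through 2.32 Å at the top to 2.22 Å, and at the top Rh3-P4 reads 2.32 Å; it is 2.27 Å at the outset and 2.36 Å at the finish.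

The energies come next. OrbMol v2 aims to copy ωB97M-V/def2-TZVPD; a small network trained at this level on similar steps corrected the electronic energies. The electronic energies include no zero-point energy, and a hydrogen moves in this step. Gas-phase electronic energy is meant, measured from the first minimum. The step requires a climb of 4.6 kcal/mol to the saddle point. One starting conformer lies behind the barrier. The step ends 1.8 kcal/mol below its start, and the finish faces 6.4 kcal/mol for the reverse step. Forms with the ligands rearranged were not computed. Just this step of the cycle was computed.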